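Bonds to make and break come first, and the labelled drawing gives them: `CO[C:5](=[O:8])[CH-:6][N+:4]#[C:2]c1ccc(C(F)(F)F)cc1>>CO[c:5]1[o:8][c:2](-c2ccc(C(F)(F)F)cc2)[n:4][cH:6]1`. The step drawn here, read from left to right, is a ring closure of a C-acyl nitrile ylide to an oxazole. The one bond to make is C2-O8, and the drawing has no bond that breaks outright.

Take the left side atom by atom. The chain runs from the ester carbon C5 through C6 and N4 to C2. C6 carries one hydrogen and the formal negative charge. N4 carries the formal positive charge. C2 is tied to N4 by a triple bond and carries the benzene ring with its trifluoromethyl group in the para position. C5 holds the methoxy group and the carbonyl oxygen O8, and that oxygen is the atom that ends up on C2.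

The molecule on the right is neutral and has a five-membered ring. Going round that ring, O8 is joined to C2, C2 to N4, N4 to C6, C6 to C5 and C5 back to O8, so the chain has closed on itself. The methoxy group stays on C5, the benzene ring stays on C2, and C6 keeps its hydrogen.

The drawing asks for changes around the new bond as well. C5-O8 drops to a single bond. C6-C5 rises to a double bond. C2-N4 is drawn triple on the left and double in the ring on the right.

To follow all this along the path, numbers are needed. Here the level is B3LYP-D3(BJ)/def2-SVP in the gas phase, energies are told in electronic energy and a barrier is measured from the minimum at the reactant end of the path, save where something else is named. The charges are IAO charges and the bond orders are of Wiberg's kind, in the IAO basis.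

The atoms to watch along the path are C2 and O8. 25% of the way along the stretch of the path in which the bonds change, the electronic energy at B3LYP-D3(BJ)/def2-SVP in the gas phase lies 5.8 kcal/mol above the minimum at the reactant end of the path; C2-O8 measures 2.36 Å (bond order 0.17).

Where does the transition state lie? The transition state is reached at 35% of the stretch of the path in which the bonds change.

How high is that climb? The calculation comes to a 6.0 kcal/mol barrier above the minimum at the reactant end of the path, in electronic energy at B3LYP-D3(BJ)/def2-SVP in the gas phase. Beside it stands a 5.8 kcal/mol barrier above the minimum at the reactant end of the path, in electronic energy at ωB97M-V/def2-TZVP//B3LYP-D3(BJ)/def2-SVP in the gas phase.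

Is the transition state early or late? At the transition state the forming bond stands at 18% of its change in bond order; under 40% counts as early and over 60% as late, so it is early; the per cent of the stretch measures something else, the place on the way. The path has a single stage.

At what place on the path is the change in C2-O8 midway? C2-O8 is half changed at 65% of the stretch of the path in which the bonds change.

Look once more at C2 and O8. 96% of the way along the stretch of the path in which the bonds change, the electronic energy at B3LYP-D3(BJ)/def2-SVP in the gas phase lies 14.8 kcal/mol below the minimum at the reactant end of the path; C2-O8 measures 1.48 Å (bond order 0.95). At 96% of that stretch the path is not yet at its end: the energy there lies 9.0 kcal/mol above the minimum at the product end of the path. The step as a whole has a reaction energy of -23.8 kcal/mol between the minima at the two ends of the path, in electronic energy at B3LYP-D3(BJ)/def2-SVP in the gas phase.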